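Which bonds have to be made, and which change, in `Br[C:6]#[N+:1][O-:2].CC(C)[C:7](C)=[CH2:4]>>CC(C)[C@:7]1(C)[O:2][N:1]=[C:6](Br)[CH2:4]1`? C6-C4 and O2-C7 form, and they close a ring of five atoms in the product: O2, N1, C6, C4 and C7. C4-C7 drops to a single bond. C6-N1 is drawn triple on the left and double on the right. The bromine stays on C6, and C7 keeps its methyl and isopropyl groups.

As drawn, from left to right, this step is a 1,3-dipolar cycloaddition of a nitrile oxide to an alkene.

A sceptic asks next where the structures come from. The saddle point and the minima on both sides were optimised at B3LYP-D3(BJ)/def2-SVP, and every other level here is a single point on those geometries. At the saddle point the reacting atoms form a ring of five atoms. Two questions stay open. How high is the barrier at each level? And how far does each barrier stand from the number at the geometry's own level?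

Here the level is B3LYP-D3(BJ)/def2-SVP in the gas phase, energies are told in electronic energy and a barrier is measured from the separated molecules, save where something else is named. The calculation places the saddle point at a barrier of 3.6 kcal/mol at B3LYP-D3(BJ)/def2-SVP in the gas phase, in electronic energy, above the separated molecules. Can that number be trusted to stand for the others? Three further levels have to be asked. The first yields a barrier of 8.5 kcal/mol at B3LYP/6-31G(d)//B3LYP-D3(BJ)/def2-SVP in the gas phase, in electronic energy, above the separated molecules. The second brings a barrier of 4.8 kcal/mol at PBE0-D3(BJ)/def2-SVP//B3LYP-D3(BJ)/def2-SVP in the gas phase, in electronic energy, above the separated molecules. The third brings a barrier of 6.5 kcal/mol at PBE0-D3(BJ)/def2-TZVP//B3LYP-D3(BJ)/def2-SVP in the gas phase, in electronic energy, above the separated molecules.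

What about the two ends of the path? How much energy lies between the separate molecules and the product? The geometry's own level yields a -54.6 kcal/mol reaction energy at B3LYP-D3(BJ)/def2-SVP in the gas phase, in electronic energy, between the separate, relaxed molecules of the two sides. Next comes a -53.1 kcal/mol reaction energy at B3LYP/6-31G(d)//B3LYP-D3(BJ)/def2-SVP in the gas phase, in electronic energy, between the separate, relaxed molecules of the two sides. Then there is a -61.0 kcal/mol reaction energy at PBE0-D3(BJ)/def2-SVP//B3LYP-D3(BJ)/def2-SVP in the gas phase, in electronic energy, between the separate, relaxed molecules of the two sides. The last of the four is a -58.7 kcal/mol reaction energy at PBE0-D3(BJ)/def2-TZVP//B3LYP-D3(BJ)/def2-SVP in the gas phase, in electronic energy, between the separate, relaxed molecules of the two sides.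

That leaves the second question, the distance of each barrier from the geometry's own level, taken in the same order. From B3LYP-D3(BJ)/def2-SVP to B3LYP/6-31G(d)//B3LYP-D3(BJ)/def2-SVP the barrier, counted from the separated molecules, rises by 4.9 kcal/mol; both barriers are in electronic energy in the gas phase. Turning to the next level, from B3LYP-D3(BJ)/def2-SVP to PBE0-D3(BJ)/def2-SVP//B3LYP-D3(BJ)/def2-SVP the barrier, counted from the separated molecules, rises by 1.2 kcal/mol; both barriers are in electronic energy in the gas phase. Finally, from B3LYP-D3(BJ)/def2-SVP to PBE0-D3(BJ)/def2-TZVP//B3LYP-D3(BJ)/def2-SVP the barrier, counted from the separated molecules, rises by 2.9 kcal/mol; both barriers are in electronic energy in the gas phase.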